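Note to self, groups at the reacting atoms, as drawn in `CC(C)(C)[C:3](=[CH2:5])[CH-:6][N+:8]#[C:4]C>>CC(C)(C)[C:3]1=[CH:6][N:8]=[C:4](C)[CH2:5]1`: C3 carries a tert-butyl group, C4 carries a methyl group, C5 is a plain methylene end with two hydrogens, and C6 holds one hydrogen. N8 is bonded to its two carbon neighbours, C6 and C4, and to nothing else. C3 has no hydrogen at all: its three partners are the tert-butyl carbon, C5 and C6. As drawn, from left to right, this step is a 1,5-electrocyclisation of a C-vinyl nitrile ylide.

Now the left side, atom by atom. The reacting part of the reactant is an open chain of five atoms, running C5, C3, C6, N8, C4. C5 is double-bonded to C3, and C3 is single-bonded to C6. C6 bears the formal negative charge, N8 bears the formal positive charge, and N8 is triple-bonded to C4. The tert-butyl and methyl groups hang off this chain as side groups.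

The right side next. The product is a five-membered ring with one nitrogen in it, and it carries no formal charges.

Reading across the arrow, one bond forms: C4-C5, the new bond that joins the two ends of the chain. C3-C5 drops to a single bond. C6-C3 rises to a double bond. C4-N8 goes from triple as drawn to double as drawn. Nothing in the chain breaks outright, so every other change on the drawing is a change of bond order.

That puts the two double bonds of the product at C3-C6 and C4-N8, and it leaves C5 as the ring methylene, single-bonded to C3 and to C4. No hydrogen moves: C5 keeps its two and C6 keeps its one.

Last look at the substituents on the product side. Of the two atoms joined by the new bond, C4 carries the methyl group and C5 carries hydrogens alone. The tert-butyl group stays on C3, which is bonded to C5 and to C6.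

How far a bond has come means the share that it has made of its change in Wiberg bond order between the path's two ends; energies are electronic, at B3LYP-D3(BJ)/def2-SVP, in the gas phase, counted from the minimum at the reactant end of the path. The barrier comes to 12.6 kcal/mol, the reaction energy to -43.9 kcal/mol. At the saddle point C4-C5 measures 2.46 Å (bond order 0.30). The 66 steps of its class, computed alike, have a median of 25% for how far the forming bond has come at the saddle point, and eight of ten lie between 24% and 25%; here it is 24%: this step lies at the lower edge of that span, within a point of its end. Cut in two at their median reaction energy, -42.9 kcal/mol, these steps stand so: the more downhill half has its saddle points at a median of 24%, the other half at 25%: within a point of each other: in this class the two halves do not part; this step is of the more downhill half. The 154 classes computed alike, cut in three by their median reaction energies: in the most downhill third (-108.0 kcal/mol to -35.0 kcal/mol) the classes' saddle points lie at a median of 26%, in the middle third at 39%, in the third at the uphill end (-10.0 kcal/mol to +38.3 kcal/mol) at 51%; this step's class, at -42.9 kcal/mol, is of the first third; for related steps textbooks know this direction, the more downhill the earlier the saddle point, as the Hammond postulate. In this step's class the bonds have come within one point of the class's median in eight of ten or more of the steps: so much to allow for on a next step of the class. This step's reaction energy is better taken from ωB97M-V/def2-TZVP, which on the same geometries gives -52.4 kcal/mol. At ωB97M-V/def2-TZVP the median reaction energy for this step's class would be about -51 kcal/mol in place of -42.9 kcal/mol.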